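`CC[C:6]#[N+:1][CH2-:4].Cl[C:8]#[CH:3]`

The ethyl group sits on C6, at one end of the dipole. C4 at the other end is a bare methylene carbon, and N1 stands between the two. On the alkyne, chlorine sits on C8, while C3 carries only a hydrogen. The reaction as drawn is `CC[C:6]#[N+:1][CH2-:4].Cl[C:8]#[CH:3]>>CC[C:6]1=[N:1][CH2:4][CH:3]=[C:8]1Cl`. As drawn, from left to right, this step is a 1,3-dipolar cycloaddition of a nitrile ylide to an alkyne. Two bonds form: C6-C8 and C4-C3. The product `CCC1=NCC=C1Cl` is a five-membered ring.

What should that cost? The forecaster pictured the ylide as a highly reactive dipole with a carbanion-like end at C4. The forecaster reasoned that the chlorine should lower the empty orbital of the alkyne by induction. It expected the filled orbital of the dipole to donate into that empty orbital. It also expected an early transition state with slight distortion of either fragment, and that should keep the barrier down. For the overall energy, the forecaster argued that trading pi bonds for two new single bonds should make the step go downhill.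

Now the actual climb, and first the convention for these notes: unless something else is named, barriers are counted from the separated molecules and given in electronic energy, in the gas phase, at ωB97M-V/def2-TZVP//B3LYP-D3(BJ)/def2-SVP. The calculation arrives at a barrier of 6.7 kcal/mol above the separated molecules, in electronic energy at ωB97M-V/def2-TZVP//B3LYP-D3(BJ)/def2-SVP in the gas phase. The blind forecast of 5.0 kcal/mol for the barrier in electronic energy above the separated molecules at ωB97M-V/def2-TZVP//B3LYP-D3(BJ)/def2-SVP in the gas phase came out 1.7 kcal/mol too low, which counts as a hit.

Where does the count start? The two partners also form a complex, and that gives a second zero. Counting from it yields a barrier of 9.0 kcal/mol above the complex of the two partners, in electronic energy at ωB97M-V/def2-TZVP//B3LYP-D3(BJ)/def2-SVP in the gas phase. The two zeros can also be compared directly, on the optimised structures themselves. Counted from the complex of the two partners the barrier in electronic energy at B3LYP-D3(BJ)/def2-SVP in the gas phase is 4.0 kcal/mol higher than counted from the separated molecules. Keep basis-set superposition in mind: with a double-zeta basis, partners that sit close use each other's basis functions, so the complex and the saddle point both come out a few kcal/mol too low relative to the separated molecules.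

Next question: what happens when only the method changes and the structures stay put? With the saddle point and the minima on both sides kept as optimised at B3LYP-D3(BJ)/def2-SVP, the barrier in electronic energy above the separated molecules in the gas phase comes to 3.9 kcal/mol at B3LYP-D3(BJ)/def2-SVP, 3.1 kcal/mol at PBE0-D3(BJ)/def2-SVP, 4.5 kcal/mol at PBE0-D3(BJ)/def2-TZVP, 6.2 kcal/mol at ωB97X-D/def2-SVP and 6.7 kcal/mol at ωB97M-V/def2-TZVP. Going through these one at a time, with B3LYP-D3(BJ)/def2-SVP as the reference, PBE0-D3(BJ)/def2-SVP//B3LYP-D3(BJ)/def2-SVP moves the barrier, counted from the separated molecules, by no more than 0.8 kcal/mol, in electronic energy in the gas phase: the two values count as about the same. Likewise, with B3LYP-D3(BJ)/def2-SVP as the reference, PBE0-D3(BJ)/def2-TZVP//B3LYP-D3(BJ)/def2-SVP moves the barrier, counted from the separated molecules, by no more than 0.6 kcal/mol, in electronic energy in the gas phase: the two values count as about the same. Next, with B3LYP-D3(BJ)/def2-SVP as the reference, ωB97X-D/def2-SVP//B3LYP-D3(BJ)/def2-SVP gives a barrier, counted from the separated molecules, that is 2.3 kcal/mol higher, in electronic energy in the gas phase.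

Last, where the step leads. The step comes with a reaction energy of -102.5 kcal/mol between the minima at the two ends of the path, in electronic energy at ωB97M-V/def2-TZVP//B3LYP-D3(BJ)/def2-SVP in the gas phase. It also has a reaction energy of -97.3 kcal/mol between the minima at the two ends of the path, in electronic energy at B3LYP-D3(BJ)/def2-SVP in the gas phase. Beside these stands a reaction energy of -104.7 kcal/mol between the separate, relaxed molecules of the two sides, in electronic energy at ωB97M-V/def2-TZVP//B3LYP-D3(BJ)/def2-SVP in the gas phase. On the overall energy, the blind forecast of -65.0 kcal/mol for the reaction energy in electronic energy between the separate, relaxed molecules of the two sides at ωB97M-V/def2-TZVP//B3LYP-D3(BJ)/def2-SVP in the gas phase came out 39.7 kcal/mol too high.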